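Let us begin with what the forecaster had in front of it: the structures, the bonds that change, the level, the medium and the question asked. It saw no number of the calculation, so you should picture someone working with a drawing and nothing else.

Here is that drawing: `C[S:6]Cc1c(F)c(F)c(F)c(F)c1F.N#C[CH2:7][Br:3]>>C[S@+:6](Cc1c(F)c(F)c(F)c(F)c1F)[CH2:7]C#N.[Br-:3]`. The step drawn here, read from left to right, is a bimolecular alkylation of a sulfide by an alkyl halide to a sulfonium salt. Partner A is `C[S:6]Cc1c(F)c(F)c(F)c(F)c1F`, which bears S6, and partner B is `N#C[CH2:7][Br:3]`, which bears Br3 and C7.

Read the structures with me. S6 carries a methyl group and a methylene group, and that methylene group is joined to a ring with five fluorine atoms. C7 carries the cyano group and Br3. S6-C7 forms and C7-Br3 breaks. On the right of the arrow, S6 bears a positive charge and Br3 stands alone as an anion.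

What did the forecaster make of this? It reasoned that the cyano group on C7 should ease attack at that carbon and lower the barrier. It expected the fluorinated ring to drain density from S6 and make that sulfur a weaker nucleophile. The forecaster judged that these effects would roughly cancel and that the barrier would lie mid-range for sulfide alkylations in a polar medium. The forecaster expected both changing bonds to be stretched at the transition state. S6-C7 should still be long, and C7-Br3 should be lengthened past its normal value. The forecaster reasoned that the cyano group and the medium should stabilise the developing charges. It concluded that bond making and bond breaking should be equally advanced and that the transition state should be central.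

Now open the calculation. The path runs in one stage. For the bond that breaks, you read C7-Br3 at 1.97 Å at the reactant end of the path and then C7-Br3 at 2.56 Å at the transition state. The forecast of 2.45 Å for C7-Br3 was 0.11 Å too short, which counts as a hit. Now the new bond. The computed path holds S6-C7 at 1.84 Å at the product end of the path and S6-C7 at 2.43 Å at the transition state. The forecast of 2.35 Å for S6-C7 was 0.08 Å too short, which counts as a hit.

How far have the bonds come? Here, by bond order is meant the Wiberg bond order in the IAO basis, by charge the IAO charge, at B3LYP-D3(BJ)/ma-def2-SVP (with p functions on hydrogen). The saddle point shows a bond order of 0.42 for S6-C7 at the transition state and a bond order of 0.40 for C7-Br3. Measured along the way, S6-C7 has covered 43% of the way to its product bond order, and C7-Br3 has covered 60% of the way to its product bond order. And for the pair? On average the two forming and breaking bonds stand at 51% of their change in bond order. On the look of the saddle point, the blind forecast that the transition state would be central holds: the saddle point is central.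

Follow the charges next. For sulfur, you go from S6 with a charge of 0.07 e at the reactant end of the path to S6 with a charge of 0.37 e at the transition state. Bromine goes from Br3 with a charge of -0.03 e at the reactant end of the path to Br3 with a charge of -0.57 e at the transition state.

Now we turn to energies. What follows is electronic energy at ωB97M-V/def2-TZVP on geometries from B3LYP-D3(BJ)/ma-def2-SVP (with p functions on hydrogen) in a conductor-like polarizable continuum model of acetonitrile wherever nothing else is named, with each barrier counted from the complex of the two partners; the geometries were optimised in that medium too. Which pairing of frontier orbitals sits closer? The gap from the HOMO of partner B to the LUMO of partner A at B3LYP-D3(BJ)/ma-def2-SVP (with p functions on hydrogen), 6.9 eV, is larger than the gap from the HOMO of partner A to the LUMO of partner B at B3LYP-D3(BJ)/ma-def2-SVP (with p functions on hydrogen), 4.7 eV. What does it cost each partner to take up its shape at the saddle point? The electronic distortion energy of partner B at B3LYP-D3(BJ)/ma-def2-SVP (with p functions on hydrogen) in a conductor-like polarizable continuum model of acetonitrile, 28.7 kcal/mol, is larger than that of partner A, 0.8 kcal/mol. Set that against the attraction between them: the 0.8 kcal/mol of electronic energy to distort partner A, the 28.7 kcal/mol of electronic energy to distort partner B and the electronic interaction energy of -18.5 kcal/mol between them add up to the barrier of 11.0 kcal/mol in electronic energy above the separated molecules at B3LYP-D3(BJ)/ma-def2-SVP (with p functions on hydrogen) in a conductor-like polarizable continuum model of acetonitrile.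

Two questions remain, and you should take the step as a whole first. The calculation assigns it a reaction energy of -1.0 kcal/mol in electronic energy between the minima at the two ends of the path at ωB97M-V/def2-TZVP//B3LYP-D3(BJ)/ma-def2-SVP (with p functions on hydrogen) in a conductor-like polarizable continuum model of acetonitrile. And how high is the climb from the complex? The calculation gives a barrier of 25.9 kcal/mol in electronic energy above the complex of the two partners at ωB97M-V/def2-TZVP//B3LYP-D3(BJ)/ma-def2-SVP (with p functions on hydrogen) in a conductor-like polarizable continuum model of acetonitrile. The blind forecast of 19.0 kcal/mol for the barrier in electronic energy above the complex of the two partners at ωB97M-V/def2-TZVP//B3LYP-D3(BJ)/ma-def2-SVP (with p functions on hydrogen) in a conductor-like polarizable continuum model of acetonitrile was 6.9 kcal/mol too low.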